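Start with the groups that sit on and next to the reacting atoms, all of them visible in the drawing: `C[C:2](=[CH2:6])[C:5](F)=[CH2:3].FC(F)(F)[CH:7]=[O:8]>>C[C:2]1=[C:5](F)[CH2:3][C@H:7](C(F)(F)F)[O:8][CH2:6]1`. The step drawn here, read from left to right, is a hetero-Diels-Alder reaction of a diene with a heterodienophile.

The left-hand molecule, `[CH2:6]=[C:2](C)[C:5](=[CH2:3])F`, is the diene, a chain of four carbons running C6, C2, C5, C3 with a double bond at each end. C6 and C3 are the two methylene ends, and each carries two hydrogens and no substituent. The inner carbons carry the substituents: C2 holds a methyl group and C5 holds a fluorine. The fluorine stands next to the methylene end C3, and the methyl group stands next to the methylene end C6. The partner, `[O:8]=[CH:7]C(F)(F)F`, is trifluoroacetaldehyde, and its carbon-oxygen double bond, C7-O8, is the part that reacts. C7 carries one hydrogen and a trifluoromethyl group.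

The labels say which ends meet. C3, the methylene end beside the fluorine-bearing carbon, joins the aldehyde carbon: the new bond C3-C7 forms. C6, the methylene end beside the methyl-bearing carbon, joins the oxygen: the new bond C6-O8 forms. Four further bonds change order: C3-C5 drops to a single bond, C2-C6 drops to a single bond, C7-O8 drops to a single bond, and C5-C2 rises to a double bond. At the saddle point the reacting atoms form a ring of six atoms, and the transition state is exo.

The product, `C[C:2]1=[C:5](F)[CH2:3][C@H:7](C(F)(F)F)[O:8][CH2:6]1`, has a new six-membered ring holding one oxygen, O8. Its carbon-carbon double bond, between C2 and C5, carries the methyl group and the fluorine, and C7 is now a stereocentre bearing hydrogen, the trifluoromethyl group, O8 and C3.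

Counted from the separated molecules: electronic energies, gas phase, geometries from B3LYP-D3(BJ)/def2-SVP throughout. This step's barrier reads 10.7 kcal/mol at B3LYP-D3(BJ)/def2-SVP and 17.0 kcal/mol at ωB97M-V/def2-TZVP, a move by +6.3 kcal/mol. For that change the class's median is +5.2 kcal/mol over 638 steps computed alike; eight of ten lie between +1.3 kcal/mol and +9.4 kcal/mol; this step lies inside that span. The barrier at B3LYP-D3(BJ)/def2-SVP with the class's median added came within 4.2 kcal/mol of the barrier at ωB97M-V/def2-TZVP in eight of ten or more of these steps: allow for as much on a next step of the class. This step's own sum, 15.9 kcal/mol, misses its barrier at ωB97M-V/def2-TZVP by 1.1 kcal/mol: within the allowance.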